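Which bonds change in the step `c1cncc([C:2]#[N+:3][CH-:10][C:4]2=[C:5]([CH3:6])CCC2)c1>>c1cncc(/[CH:2]=[N:3]/[CH:10]=[C:4]2/CCC[C:5]2=[CH2:6])c1`, and how high is its barrier? H6-C2 has to form and H6-C6 has to break. The step drawn here, read from left to right, is a [1,6] shift of hydrogen from a methyl group, cis to the dipole on the far carbon of the vinyl group, to the nitrile carbon of a C-vinyl nitrile ylide, giving a 2-azatriene. The reactant is neutral overall and carries two formal charges: N3 bears the positive one and C10 the negative one. C2 has a pyridine ring as its substituent, attached at the ring carbon meta to the ring nitrogen, and a triple bond to N3. N3 is singly bonded to C10, a carbon with one hydrogen. C10 is attached to C4, and C4 stands in the double bond C5-C4 of a five-membered carbocycle, whose other three members are methylene groups. C5 carries the methyl carbon C6, and H6 is one of the three hydrogens on C6. C2 bears no hydrogen in the reactant, and it is linked to C6 through the chain N3, C10, C4, C5. C6-C5 rises to a double bond, C4-C10 rises to a double bond, and C5-C4 drops to a single bond. The product is free of formal charges, with the former H6 on C2 and a carbon-nitrogen double bond in place of the triple bond at N3; its two new carbon-carbon double bonds both lie outside the five-membered ring. Measured from the reactant at its lowest located minimum, the two barriers share one level, B3LYP-D3(BJ)/def2-SVP in the gas phase, which also gave geometries and harmonic frequencies; in this class one molecule passes through the saddle point. At absolute zero the vibrations still hold energy, the zero-point energy; its change up to the saddle point corrects the electronic barrier. A correction of -2.2 kcal/mol leads from this step's barrier of 14.7 kcal/mol in electronic energy to 12.5 kcal/mol with zero-point energy. Over 166 counted steps of the class: a median correction of -2.2 kcal/mol, -2.5 kcal/mol to -2.0 kcal/mol for four in five; this step's correction lies inside that range. With 2.2 kcal/mol taken off, the electronic barrier met the barrier with zero-point energy within 0.3 kcal/mol in at least four of five counted steps; the same serves for a further step of the class. 14.7 kcal/mol less 2.2 kcal/mol leaves 12.5 kcal/mol; computed: 12.5 kcal/mol; the gap, 0.0 kcal/mol, lies inside the margin.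

How often such an estimate holds was counted on some computed cases of the class; for further cases it may hold less often.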